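The bonds to be made and broken are named by the atom labels in the reaction `CC[C:2]1=[CH:1][CH:7]=[CH:4]C1.N#C[C:9]#[C:3]C#N>>CC[C@@:2]12C[C@@H:4]([CH:7]=[CH:1]1)[C:3](C#N)=[C:9]2C#N`. As drawn, from left to right, this step is a Diels-Alder reaction with an alkyne as the dienophile. The left side holds two molecules. One is a cyclopentadiene, a ring of five carbons in which the double bonds C2-C1 and C7-C4 are joined through C1-C7, while a methylene carbon links C4 back to C2. The other is dicyanoacetylene, with the triple bond C9-C3 at its centre. The right side holds one molecule, a norbornadiene. Two new bonds are present there, C2-C9 and C4-C3, each a single bond from an end of the diene to a carbon of the alkyne. C2-C1 and C7-C4 each drop to a single bond, C1-C7 rises to a double bond, and C9-C3 drops to a double bond. C2 and C4 are the bridgeheads of the product, linked by three bridges: the methylene carbon, the pair C1 and C7, and the pair C9 and C3. At the reacting atoms, C2 bears the ethyl group, C4 bears a hydrogen, and C9 and C3 bear one cyano group each. On the product side, C2 has four carbon neighbours. The energies are electronic, in the gas phase; reaction energies are differences between the separate, relaxed molecules of the two sides; the two levels differ in how the energy is computed, not in the structures: the geometries are those of B3LYP-D3(BJ)/def2-SVP. The reaction energy of this step is -30.4 kcal/mol at B3LYP/def2-SVP, -40.6 kcal/mol at B3LYP-D3(BJ)/def2-SVP, a shift of -10.2 kcal/mol. Among the 121 steps counted for this class, the shift has a median of -8.6 kcal/mol, eight of ten from -10.8 kcal/mol to -6.9 kcal/mol; this step is among those counted and lies inside that span. For a further step of this class, take 8.6 kcal/mol off the value at B3LYP/def2-SVP, and the result estimates that step's reaction energy at B3LYP-D3(BJ)/def2-SVP, usually to within 2.2 kcal/mol (how far that span reaches from its median); that margin is on the change of level alone. Worked on this step, -30.4 kcal/mol less 8.6 kcal/mol makes -39.0 kcal/mol; the calculation at B3LYP-D3(BJ)/def2-SVP has -40.6 kcal/mol; the two values lie 1.6 kcal/mol apart, inside the margin.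

How often such an estimate holds was counted on some computed cases of the class; for further cases it may hold less often.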